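`C=C[C:5]#[N+:9][O-:2].COC(=O)[C:1](Cl)=[CH2:8]`

The ring in which the bonds change has five members: C5, N9 and O2 of the nitrile oxide `C=C[C:5]#[N+:9][O-:2]`, and C8 and C1 of the chloroacrylate `COC(=O)[C:1](Cl)=[CH2:8]`. C5 carries a vinyl group and is drawn with a triple bond to N9, which bears the formal positive charge; O2 bears the negative one. In the alkene partner, C8 is a methylene end, while C1 holds both the chlorine atom and the methyl ester group. The whole change reads `C=C[C:5]#[N+:9][O-:2].COC(=O)[C:1](Cl)=[CH2:8]>>C=C[C:5]1=[N:9][O:2][CH2:8][C@:1]1(Cl)C(=O)OC`.

Two bonds form: C5-C1 is a new bond between carbon atoms, and O2-C8 is the new bond that links the oxygen terminus to the methylene carbon. Within the same ring, C5-N9 is drawn triple in the reactant and double in the product, and C1-C8 drops to a single bond. The product `C=CC1=NOC[C@]1(Cl)C(=O)OC` is a ring of five atoms with a quaternary carbon next to the remaining carbon-nitrogen double bond.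

The drawn structures leave several matters open. Where on the path does the transition state lie? How far has each of the two new bonds come there? Do the bonds change in one stage or in several? How high is the barrier?

Two conventions are needed for what comes next. Throughout, charges are IAO charges and bond orders are Wiberg bond orders in the IAO basis. In addition, energies are given in electronic energy at B3LYP-D3(BJ)/def2-SVP in the gas phase, unless something else is named, and a barrier is counted from the complex of the two partners.

The path is entered at its reactant end, where the quantities to look at are the two separations across the open ring and the energy already spent. There, 4% into the stretch of the path in which the bonds change, the electronic energy at B3LYP-D3(BJ)/def2-SVP in the gas phase stands at 8.3 kcal/mol above the complex of the two partners; C5-C1 is 2.60 Å long (bond order 0.05), O2-C8 is 2.44 Å long (0.08).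

The next thing to look for is the top of the profile. In the calculation, the transition state lies at 39% of the stretch of the path in which the bonds change, and judged by how far the bond changes have come, the transition state is early. The geometry and bond orders belong to the same place: 39% into the stretch of the path in which the bonds change, the electronic energy at B3LYP-D3(BJ)/def2-SVP in the gas phase stands at 16.4 kcal/mol above the complex of the two partners; C5-C1 is 2.23 Å long (bond order 0.28), O2-C8 is 2.13 Å long (0.31). On the question of the two new bonds at this place, O2-C8 and C5-C1 are about equally far along at the transition state. The midpoints of the two changes can also be located: C5-C1 is half changed at 54% of the stretch of the path in which the bonds change, and O2-C8 is half changed at 52% of that stretch. As for the form of the whole process, along the path the bonds change in one stage.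

The height of the saddle point is, for the path itself, a barrier in electronic energy above the complex of the two partners at B3LYP-D3(BJ)/def2-SVP in the gas phase that comes to 16.4 kcal/mol. A single-point evaluation on the same geometries yields a barrier in electronic energy above the complex of the two partners at ωB97M-V/def2-TZVP//B3LYP-D3(BJ)/def2-SVP in the gas phase that comes to 18.2 kcal/mol.

What remains is the product end, where the points of interest are the lengths of the two ring-closing contacts and the position of the energy relative to the starting complex. At that end, 97% into the stretch of the path in which the bonds change, the electronic energy at B3LYP-D3(BJ)/def2-SVP in the gas phase stands at 23.8 kcal/mol below the complex of the two partners; C5-C1 is 1.61 Å long (bond order 0.91), O2-C8 is 1.55 Å long (0.87).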